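Take the reaction as you see it drawn, and start with the groups at the reacting atoms: `O=c1o[cH:7][c:2](C(F)(F)F)[cH:1][cH:5]1.CO[C:8]#[CH:6]>>CO[C:8]1=[CH:6][C@H:5]2C(=O)O[C@@H:7]1[C:2](C(F)(F)F)=[CH:1]2`. As drawn, from left to right, this step is a Diels-Alder reaction of a 2-pyrone with an alkyne.

What is the pyrone here? It is a six-membered ring of five carbons and one oxygen, with a carbonyl group on the ring. Which of its atoms react? C5 and C7, the two ends of the carbon chain C5, C1, C2, C7. C5 carries a hydrogen and is bonded to the carbonyl carbon; C7 carries a hydrogen and is bonded to the ring oxygen. The trifluoromethyl group stands on C2, the neighbour of C7, and C1, between C2 and C5, carries a hydrogen. And the alkyne? Its two carbons are C6 and C8: C8 carries a methoxy group, C6 a hydrogen.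

Which bonds change? Two bonds form: C5-C6 joins the hydrogen-bearing end of the alkyne to the carbon beside the carbonyl group, and C7-C8 joins the methoxy-bearing end to the carbon beside the ring oxygen. In the pyrone, C5-C1 and C2-C7 drop to single bonds and C1-C2 rises to a double bond. The triple bond C6-C8 is a double bond in the product. What do you get? A bicyclic product with C5 and C7 as bridgeheads, joined by three bridges of two atoms each: C1 and C2, C6 and C8, and the carbonyl carbon with the ring oxygen.

Every barrier here is an electronic energy at B3LYP-D3(BJ)/def2-SVP; a solvent model enters by single points alone, on the geometries optimised in the gas phase; barriers are heights above the separated molecules. In the gas phase this step's barrier is 17.2 kcal/mol; in a conductor-like polarizable continuum model of acetonitrile it is 18.8 kcal/mol, a shift of +1.6 kcal/mol with the change of medium. Looking at all 389 counted steps of this class, this change of medium moves the barrier by +1.3 kcal/mol in the median; +0.4 kcal/mol to +2.2 kcal/mol covers eight of ten steps; this step, itself counted, lies within that span. As for a further step of this class, its barrier in the gas phase plus 1.3 kcal/mol stands for the one in the conductor-like model of acetonitrile; the margin that goes with the estimate is 0.9 kcal/mol (so far does the span reach from its median); no error of a continuum model is in that margin, only the spread of the shift; with 0.9 kcal/mol of margin on 1.3 kcal/mol, eight cases of ten share the sign of the shift, while its size runs from +0.4 kcal/mol to +2.2 kcal/mol. Carried out on this step, the rule gives 17.2 kcal/mol plus 1.3 kcal/mol, that is 18.5 kcal/mol; the barrier computed in the conductor-like model of acetonitrile is 18.8 kcal/mol, a distance of 0.3 kcal/mol, inside the margin; the barrier in the gas phase, left as it is, lies 1.6 kcal/mol from the value computed in the conductor-like model of acetonitrile.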